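Begin at the reactant end of the path, before any bond has started to change. The whole step, with labels on the reacting atoms, is `C=C[N:6]=[N+:4]=[N-:7].C[C:3]#[C:9]c1ccccn1>>C=C[n:6]1[n:4][n:7][c:3](C)[c:9]1-c1ccccn1`. The step drawn here, read from left to right, is a 1,3-dipolar cycloaddition of an azide to an alkyne.

What do you have on the left? Two molecules, and nothing joins them yet. One is a vinyl azide: a chain of three nitrogens, N6, N4 and N7, with N4 in the middle and the vinyl group on N6. As drawn, N4 carries the formal positive charge and N7 the formal negative one. N7 bears no group at all. The other molecule is an alkyne. Its carbons C3 and C9 are joined by a triple bond, C3 carries a methyl group, and C9 carries a pyridine ring, attached through the ring carbon next to the pyridine nitrogen. That nitrogen stands two bonds from C9. So the two alkyne carbons bear different groups, and you have to read off which one meets which end of the azide.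

Which atoms are joined on the right? Follow the labels: N6 is now bonded to C9, and N7 is now bonded to C3. So two bonds form, N6-C9 and N7-C3, and the drawing shows no bond that breaks. What do you get? The product holds a five-membered ring, a triazole. Walk round it and you pass N6, N4, N7, C3 and C9, and then you are back at N6.

What has become of the groups? The vinyl group stays on N6, and its carbon-carbon double bond is drawn on both sides. The methyl group stays on C3, and the pyridine ring stays on C9. The carbon with the pyridine ring is therefore bonded to the nitrogen with the vinyl group, and the carbon with the methyl group is bonded to the bare nitrogen N7.

What else changes in the drawing? C9-C3, a triple bond on the left, is a ring bond on the right. N6-N4 and N4-N7, double bonds on the left, are also ring bonds on the right. The formal charges are gone from the product as drawn.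

How far a bond has come means the share that it has made of its change in Wiberg bond order between the path's two ends; energies are electronic, at B3LYP-D3(BJ)/def2-SVP, in the gas phase, counted from the complex of the two partners. The barrier comes to 20.1 kcal/mol, the reaction energy to -65.2 kcal/mol. The saddle point in numbers: N6-C9 2.23 Å (bond order 0.25) and N7-C3 2.16 Å (bond order 0.29). There the two forming bonds have come 21% of their way on the mean; in its class, 204 steps computed alike, the median is 22% and eight of ten lie between 21% and 24%: this step lies at the lower edge of that span, within a point of its end. Halved at the median of their reaction energies, -66.6 kcal/mol, these steps show a median of 21% at the saddle points of the more downhill half and of 22% in the other half: within a point of each other: in this class the two halves do not part; this step is of the less downhill half. Three classes, computed alike and ordered by their median reaction energies, each with that median and, behind it, the median of how far the bonds have come at its saddle points: this step's class, 204 steps: -66.6 kcal/mol, 22%; a [4+2] cycloaddition of an alpha-oxoketene with a carbonyl compound to a 1,3-dioxin-4-one, 179 steps: -23.6 kcal/mol, 23%; a four-centre beta-elimination of a 2-substituted ethylsilane, 117 steps: -7.2 kcal/mol, 54%. A next step of this step's class has 2 points to allow for around the class's median: eight of ten or more of its steps keep within that.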